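Look at what sits on the reacting atoms, and start with the alkene, `CS/[CH:4]=[CH:3]/C`. C4 carries a methylsulfanyl group and one hydrogen, C3 carries a methyl group and one hydrogen, and those two groups are drawn trans across the double bond. Now the other molecule, `[CH:7]#[N+:8][CH2-:6]`: what do you see along its chain of three heavy atoms? C7 bears one hydrogen and is triply bonded to N8, which has a formal positive charge. N8 is also bonded to C6, a methylene end with a formal negative charge. Set the two molecules beside the product and you have the reaction as drawn: `[CH:7]#[N+:8][CH2-:6].CS/[CH:4]=[CH:3]/C>>CS[C@H:4]1[CH2:6][N:8]=[CH:7][C@@H:3]1C`. The step drawn here, read from left to right, is a 1,3-dipolar cycloaddition of a nitrile ylide to an alkene.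

Which atoms meet? Read the labels across the arrow. Two bonds form, C7-C3 and C6-C4. You can see that each end of the ylide takes one alkene carbon: C7 bonds to the carbon with the methyl group, and C6 to the carbon with the sulfur. C3-C4 drops to a single bond. Does any atom leave? None does: every atom of both molecules is in the product.

And what is new in that product? It has a five-membered ring of C3, C4, C6, N8 and C7, with a double bond between N8 and C7 and no formal charges. C4 now bears the methylsulfanyl group and C3 the methyl group, each with its hydrogen, and both are drawn as stereocentres. C6 is a ring methylene, and C7 has its one hydrogen.

Electronic energies in the gas phase, barriers from the separated molecules; both levels on geometries from B3LYP-D3(BJ)/def2-SVP.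

This step's barrier reads 12.2 kcal/mol at B3LYP/def2-SVP and 5.0 kcal/mol at B3LYP-D3(BJ)/def2-SVP, a move by -7.2 kcal/mol. Of its class 102 steps are computed alike: for them that move has a median of -7.1 kcal/mol, and eight of ten lie between -8.1 kcal/mol and -6.3 kcal/mol: this step lies inside that span. A next step of this class computed alike: its barrier at B3LYP/def2-SVP plus the class's median, give or take 1.0 kcal/mol, is what to expect at B3LYP-D3(BJ)/def2-SVP: it held in eight of ten or more of these steps. On this step itself 12.2 kcal/mol with the median added gives 5.1 kcal/mol, 0.1 kcal/mol from the 5.0 kcal/mol at B3LYP-D3(BJ)/def2-SVP: within that allowance.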